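`COC[C:8](=[CH2:1])[CH2:5][O:9][S@@:7](C)=O`

C1-S7 has to be made and C5-O9 has to be broken in the reaction `COC[C:8](=[CH2:1])[CH2:5][O:9][S@@:7](C)=O>>COC[C:8]([CH2:1][S@:7](C)(=O)=[O:9])=[CH2:5]`. The step drawn here, read from left to right, is a [2,3] rearrangement of an allyl sulfinate to an allyl sulfone. On the left stands the allyl sulfinate. Its C8 carries a methoxymethyl group, a double bond to the terminal methylene C1, and a single bond to the methylene C5. The methoxymethyl group is an ether, with its oxygen between a methyl group and the methylene attached to C8. C5 is bonded to O9, and O9 is singly bonded to S7, a sulfur that also bears a methyl group and a doubly bonded oxygen. On the right stands the allyl sulfone. Its C8 carries the methoxymethyl group, a double bond to the terminal methylene C5, and a single bond to the methylene C1. S7 is bonded to C1 and to a methyl group, and it carries two doubly bonded oxygens, one of which is O9. C1-C8 drops to a single bond, C8-C5 rises to a double bond, and O9-S7 rises to a double bond. At the transition state, C1, C8, C5, O9 and S7 form a ring of five atoms. Reaction energies are differences between the reactant and the product, each at its lowest located minimum; one set of geometries, optimised at B3LYP-D3(BJ)/def2-SVP, serves both levels; all energies are electronic energies in the gas phase. The reaction energy of this step is -8.1 kcal/mol at M06-2X/def2-TZVP, -10.0 kcal/mol at ωB97M-V/def2-TZVP: a shift of -1.9 kcal/mol. For this class (97 counted steps), the shift has its median at -2.1 kcal/mol; -2.4 kcal/mol to -1.8 kcal/mol holds eight of ten; among those counted, this step lies inside that span. On a further step of the class, take 2.1 kcal/mol off its reaction energy at M06-2X/def2-TZVP to estimate the one at ωB97M-V/def2-TZVP, allowing 0.3 kcal/mol, as far as that span reaches from the median; what the margin covers is the shift's spread among the counted steps, not the error of either level. Worked on this step, -8.1 kcal/mol less 2.1 kcal/mol makes -10.2 kcal/mol, against -10.0 kcal/mol at ωB97M-V/def2-TZVP; 0.2 kcal/mol apart, inside the margin.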